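`c1[c:6]([F:5])[c:4]([cH:8]cc1)-[c:7]1[n:1]oc2cc(OCC(O)=O)c[cH:2][c:9]21`

We start at C7-C4, the single bond that joins the five-membered ring of the fused pair to the fluorinated benzene ring, with an oxyacetic acid chain hanging off the far side of the six-membered ring. Here is the whole molecule on the board: `c1[c:6]([F:5])[c:4]([cH:8]cc1)-[c:7]1[n:1]oc2cc(OCC(O)=O)c[cH:2][c:9]21`. What happens here is a turn about the bond linking two aromatic rings, through the flat form. We mark the atoms flanking the bond on each ring before anything else. Next to the axis, C9 belongs to a fused ring, N1 is bare, C6 bears a fluorine and C8 bears a hydrogen. Both energies and geometries were obtained with a neural network potential named OrbMol v2.

The forecaster began from the single bond between conjugated rings and reasoned that overlap favoured a flat form, while contacts on both edges opposed it. On one edge it saw H8 on C8 pointing at H2, and judged that the splayed outer angles of the five-membered ring eased that hydrogen contact without removing it. On the other edge it noted that N1 carried only a lone pair, with no crowding from a hydrogen, yet it took the lone pairs of N1 and F5 to repel each other and the flat form to align their dipoles badly. It concluded that the minimum was twisted, a little beyond the phenyl analogue without fluorine, with F5 lying out of the plane near N1. It priced the passage through this flat form as the hydrogen clash plus the repulsion between fluorine and nitrogen, partly repaid by better conjugation, and took this as the gentler of the flat arrangements, as it kept fluorine away from H2. It settled on a modest barrier and gave the remote oxyacetic acid chain little say, allowing only a slight donation into the ring.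

Now we read off the calculation, beginning with how the rings line up. At the top of the barrier C9 faces C8 and N1 faces C6. The dihedral angle C9-C7-C4-C6 is 180° at the top of the barrier. How far do the rings turn along the way? The twist about C7-C4 is about 45° in the starting form, 0° at the top of the barrier and about 45° in the final form. The guess for the twist at the start, 41°, lay about 4° too narrow. Next we check the atoms along each edge. On the edge where C9 faces C8, the closest contact at the top of the barrier is H2···H8 at 1.90 Å. On the edge where N1 faces C6, the closest contact at the top of the barrier is N1···F5 at 2.62 Å. We also keep an eye on the axis and on the ring around C4. In the starting form C7-C4 is 1.47 Å, at the top of the barrier 1.48 Å, in the final form 1.47 Å. The angle C7-C4-C8 is 120° in the starting form, 121° at the top of the barrier and 120° in the final form.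

Now for the cost. The zero is the first minimum, with gas-phase electronic energy. The path crosses a saddle point 2.7 kcal/mol above the start. One initial conformer underlies the barrier. The guess of 2.6 kcal/mol for the barrier came out 0.1 kcal/mol too low. We follow the path on to its other end. The end minus the start comes to 0.0 kcal/mol, and the two count as level. We add a note on where these energies come from. The potential imitates ωB97M-V/def2-TZVPD. A final line goes in the corner of the board. The passage with C9 facing C6 was not computed.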